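The groups at the reacting atoms can be read off the drawing `[BH3-:5][NH3+:9].c1ccc([C:4](C2CC2)=[O:7])cc1>>[BH2:5][NH2:9].c1ccc([C@@H:4](C2CC2)[OH:7])cc1`. The step drawn here, read from left to right, is a transfer of two hydrogens from an amine borane to a carbonyl group. In `[BH3-:5][NH3+:9]`, B5 carries H5 and two further hydrogens, N9 carries H9 and two further hydrogens, and the drawing gives B5 a formal negative charge and N9 a formal positive one. In `[O:7]=[C:4](c1ccccc1)C1CC1`, the carbonyl carbon C4 bears a phenyl group and a cyclopropyl group and is double-bonded to O7, which has no other substituent. H5 passes from B5 to C4: B5-H5 breaks and H5-C4 forms. H9 passes from N9 to O7: H9-N9 breaks and H9-O7 forms. C4-O7 drops to a single bond, and O7 ends as the hydroxyl oxygen of the alcohol `[OH:7][C@@H:4](c1ccccc1)C1CC1`. C4 now bears four different groups, namely phenyl, cyclopropyl, the former H5 and the hydroxyl group, and the product is drawn with one configuration at that centre. The other product is `[BH2:5][NH2:9]`, in which B5 and N9 each carry two hydrogens and neither has a formal charge. Barriers are heights above the separated molecules; every structure stays as optimised in the gas phase; a solvent model changes the energy alone; one level serves throughout, B3LYP-D3(BJ)/def2-SVP, and the energies are electronic. This step's barrier stands at 3.6 kcal/mol in the gas phase and at 9.0 kcal/mol in a conductor-like polarizable continuum model of toluene: the change of medium shifts the barrier by +5.4 kcal/mol. With 62 steps of this class counted, the shift of the barrier has +5.3 kcal/mol as its median and +4.6 kcal/mol to +5.9 kcal/mol as the span of eight in ten; this step is one of the counted; it lies within that span. If a further step of this class is in question, its barrier in the gas phase plus 5.3 kcal/mol stands for the one in the conductor-like model of toluene, plus or minus 0.7 kcal/mol, the farthest that the span runs from its median; the margin speaks of the shift alone and leaves open whether the continuum model is right. For the step at hand, 3.6 kcal/mol plus 5.3 kcal/mol gives 8.9 kcal/mol; the barrier computed in the conductor-like model of toluene is 9.0 kcal/mol; the gap, 0.1 kcal/mol, lies inside the margin; the barrier in the gas phase, left as it is, lies 5.4 kcal/mol from the value computed in the conductor-like model of toluene.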